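The bonds to be broken in `CC(C)(C)C(=O)[C@@H]1C[C@@H:6]2[CH:8]=[CH:1][C@H:3]1[N:4]=[N:7]2>>CC(C)(C)C(=O)[C@@H]1C[CH:6]=[CH:8][CH:1]=[CH:3]1.[N:7]#[N:4]` are C6-N7 and N4-C3; the drawing shows none made between atoms that were unbonded. As drawn, from left to right, this step is a retro-Diels-Alder loss of dinitrogen from the bicyclic adduct of an azine and an alkene. The reactant `CC(C)(C)C(=O)[C@@H]1C[C@@H:6]2[CH:8]=[CH:1][C@H:3]1[N:4]=[N:7]2` is a bicycle with C3 and C6 as its bridgeheads. Three two-atom bridges join them: N4 and N7, double-bonded to each other; C1 and C8, also double-bonded to each other; and a saturated two-carbon bridge. C3 carries one hydrogen and, besides N4 and C1, the ring carbon that holds the acyl group, a carbonyl bearing a tert-butyl group. C6 carries one hydrogen and, besides N7 and C8, the methylene carbon of the saturated bridge. N4 and N7 leave as dinitrogen, `N#N`, joined by a triple bond. The remaining six-membered carbon ring, `CC(C)(C)C(=O)[C@H]1[CH:3]=[CH:1][CH:8]=[CH:6]C1`, holds the new diene: C1-C8 drops to a single bond, and C6-C8 and C3-C1 each rise to a double bond. C3 and C6 are now alkene carbons, each with one hydrogen and no nitrogen. Counted from the reactant at its lowest located minimum: electronic energies, gas phase, geometries from B3LYP-D3(BJ)/def2-SVP throughout. This step's barrier reads 6.5 kcal/mol at B3LYP-D3(BJ)/def2-SVP and 10.1 kcal/mol at ωB97M-V/def2-TZVP, a move by +3.6 kcal/mol. Over 376 steps of the class, computed alike, that change has a median of +3.3 kcal/mol; its middle eight tenths run from +2.8 kcal/mol to +3.8 kcal/mol: this step lies inside that span. For a next step of this class computed alike, add the class's median to its barrier at B3LYP-D3(BJ)/def2-SVP and allow 0.5 kcal/mol either way for the barrier at ωB97M-V/def2-TZVP: of the steps counted, eight of ten or more bear that out. Two distances for this step: 3.6 kcal/mol between its barriers at B3LYP-D3(BJ)/def2-SVP and at ωB97M-V/def2-TZVP as they stand, 0.3 kcal/mol once the median is added (9.8 kcal/mol): the latter is within the allowance. This step is itself among the 376 steps counted.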